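When a silyl group moves from one end of an allyl unit to the other, what does it matter which group sits on the carbon that receives it?

Here are two substrates that differ in one place. The phenyl member starts from `[SiH3]C/C=C\c1ccccc1`, the tert-butyl member from `CC(C)(C)/C=C\C[SiH3]`. The phenyl case makes a good drawing to work from: `c1ccc(/[CH:6]=[CH:8]\[CH2:9][SiH3:4])cc1>>c1ccc([C@H:6]([SiH3:4])[CH:8]=[CH2:9])cc1`. In both substrates, silicon Si4 starts on C9, the double bond runs between C8 and C6, and the varied group hangs on C6. To reach the product, Si4-C6 forms and Si4-C9 breaks, while C9-C8 rises to a double bond and C8-C6 drops to a single bond. The change sits right on an atom that gains a bond.

That leaves a few plain questions. How high is the barrier with each group on C6? At the transition state, how far has each bond to silicon moved? How evenly do the bonds change? What charge sits on C9? And what does the reaction energy come to?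

Start with what any chemist reaches for, the barrier. Barriers are counted from the reactant at its lowest located minimum; unless something else is named they are given in electronic energy, in the gas phase, at ωB97M-V/def2-TZVP//B3LYP-D3(BJ)/def2-SVP. On that footing, going from the phenyl member to the tert-butyl member raises the barrier in electronic energy above the reactant at its lowest located minimum at ωB97M-V/def2-TZVP//B3LYP-D3(BJ)/def2-SVP in the gas phase by 1.8 kcal/mol, from 48.5 kcal/mol to 50.3 kcal/mol.

Now the transition states, one member beside the other. The charges are IAO charges and the bond orders are of Wiberg's kind, in the IAO basis, at B3LYP-D3(BJ)/def2-SVP. C6 is where the group was changed. Its new bond to silicon is the one to ask about, set against the bond to C9 that silicon must give up. Which of the two has moved on in each member? Si4-C9 is further along than Si4-C6 at the transition state of the phenyl member, and at the transition state of the tert-butyl member, Si4-C9 is further along than Si4-C6. As for the place on the path, the transition state is central in both members. Then the broad measures, bond by bond and atom by atom: the two members are about the same in the mean share of their change in bond order that the two forming and breaking bonds have made, the charge on Si4 and the charge on C6, all at the transition state.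

What about the evenness of the change across the bonds? The synchronicity at the transition state of the tert-butyl member, 0.53, is larger than that at the transition state of the phenyl member, 0.44. C9 is the carbon that silicon is leaving, at the other end of the allyl unit. What charge sits on it? The charge on C9 at the transition state of the phenyl member, -0.42 e, is more positive than that at the transition state of the tert-butyl member, -0.46 e.

Then the end of the step, with silicon settled on C6 in each product. The reaction energy in electronic energy between the separate, relaxed molecules of the two sides at ωB97M-V/def2-TZVP//B3LYP-D3(BJ)/def2-SVP in the gas phase for the tert-butyl member, 0.3 kcal/mol, is lower than that for the phenyl member, 3.3 kcal/mol.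

A second reading of the two barriers closes the account: the barrier in electronic energy above the reactant at its lowest located minimum at B3LYP-D3(BJ)/def2-SVP in the gas phase for the tert-butyl member, 52.3 kcal/mol, is higher than that for the phenyl member, 48.6 kcal/mol.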